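A tert-butyl group and a methyl group stand beside the reacting atoms of the step `CC(C)(C)[C:1]#[N+:7][N-:8][C:5](C)=[CH2:9]>>CC(C)(C)[C:1]1=[N:7][N:8]=[C:5](C)[CH2:9]1`. The step drawn here, read from left to right, is a 1,5-electrocyclisation of an N-vinyl nitrile imine.

What does the left side hold? The reactant is an open chain. The tert-butyl group sits on C1, and C1 is joined by a triple bond to N7, which carries a formal positive charge. N7 is bonded to N8, which carries a formal negative charge. N8 is bonded to C5, the carbon that bears the methyl group, and C5 is joined by a double bond to C9, a methylene end.

What does the right side hold? The product is a five-membered ring with two adjacent nitrogen atoms and no formal charges. In that ring, a methylene carbon links the carbon that bears the tert-butyl group to the carbon that bears the methyl group.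

Which bonds are new and which are gone? One bond is new: C1-C9 forms and closes the ring. None breaks. N8-C5 rises to a double bond. C5-C9 drops to a single bond. C1-N7, a triple bond in the reactant, is drawn as a double bond in the product.

A reaction energy is the difference between the reactant and the product, each at its lowest located minimum; all energies are electronic energies in the gas phase; the geometries come from B3LYP-D3(BJ)/def2-SVP and stay the same at both levels. This step's reaction energy reads -44.8 kcal/mol at M06-2X/def2-TZVP and -50.0 kcal/mol at ωB97M-V/def2-TZVP; the shift is -5.2 kcal/mol. For this class (133 counted steps), the median shift is -5.8 kcal/mol, with eight of ten between -6.5 kcal/mol and -5.1 kcal/mol; this step, one of those counted, lies inside that span. As to a further step of the class, the estimate of the reaction energy at ωB97M-V/def2-TZVP is the value at M06-2X/def2-TZVP less 5.8 kcal/mol, usually to within 0.7 kcal/mol, that span's farthest reach from its median; such a margin covers the move from one level to the other and says nothing of the error left at the second. On this step: -44.8 kcal/mol less 5.8 kcal/mol gives -50.6 kcal/mol; at ωB97M-V/def2-TZVP the calculation gives -50.0 kcal/mol, a gap of 0.6 kcal/mol, inside the margin.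

How often such an estimate holds was counted on some computed cases of the class; for further cases it may hold less often.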